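Let us start with what the drawing shows. Partner A is `[CH:1]#[N+:5][NH-:4]`, which bears C1, N4 and N5, and partner B is `[CH2:9]=[CH:2]N(C)C(C)=O`, which bears C2 and C9. C1 is the carbon end of a chain of three heavy atoms; it is triply bonded to N5, which carries the formal positive charge, and N4 at the other end carries the formal negative charge and a hydrogen. On the other molecule, C2 bears the amide nitrogen with its methyl and acetyl groups, while C9 is an unsubstituted methylene end. The product is a ring of five atoms, so two new bonds are needed: C1-C2 forms and N4-C9 forms. As drawn, C1-N5 drops to a double bond and C2-C9 drops to a single bond.

What would one say from the structures alone? The forecaster reasoned that the amide nitrogen feeds electron density into the alkene, so that C9 should be the richer carbon. It thought of C1 as the electrophilic end of the three-atom chain and of N4 as the nucleophilic end. The pairing drawn here should then be the mismatched one, and the forecaster expected it to cost something. The forecaster judged the small three-atom partner to be very reactive, so the climb should still stay within easy reach. For the geometry, the forecaster argued that the carbon end would interact more strongly, so the carbon-carbon contact should be the tighter and the further along of the two.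

Now the saddle point, where the reacting atoms form a ring of five atoms. The optimised structure has 2.31 Å for C1-C2 and 2.28 Å for N4-C9 at the transition state. On the carbon-carbon contact, the forecast of 2.20 Å for C1-C2 came out 0.11 Å too short, which counts as a hit. The forecast of 2.45 Å for N4-C9 came out 0.17 Å too long.

How far has each new bond come? A word on terms: by bond order is meant the Wiberg bond order in the IAO basis, by charge the IAO charge, at B3LYP-D3(BJ)/def2-SVP. We find that the bond order of C1-C2 at the transition state, 0.28, and that of N4-C9, 0.29, are about the same. As to which of the two has the edge, the blind forecast that C1-C2 would be further along than N4-C9 at the transition state does not hold: at the transition state, N4-C9 and C1-C2 are about equally far along. Where between the two ends does this point lie? The transition state is early, and the path runs in one stage.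

Does either partner hand over electrons? The calculation leaves a net charge of -0.01 e on partner A at the transition state.

Only now the height. The convention for us: unless something else is named, an energy here is an electronic energy at ωB97M-V/def2-TZVP on geometries from B3LYP-D3(BJ)/def2-SVP in the gas phase, and a barrier is counted from the separated molecules. What does bending each partner into shape cost? In the calculation, the 15.4 kcal/mol of electronic energy to distort partner A, the 5.5 kcal/mol of electronic energy to distort partner B and the electronic interaction energy of -12.5 kcal/mol between them add up to the barrier of 8.4 kcal/mol in electronic energy above the separated molecules at B3LYP-D3(BJ)/def2-SVP in the gas phase. With the larger basis we arrive at a barrier in electronic energy above the separated molecules at ωB97M-V/def2-TZVP//B3LYP-D3(BJ)/def2-SVP in the gas phase that comes to 12.0 kcal/mol. The step ends at a reaction energy in electronic energy between the separate, relaxed molecules of the two sides at ωB97M-V/def2-TZVP//B3LYP-D3(BJ)/def2-SVP in the gas phase that comes to -62.7 kcal/mol. For the climb itself, the blind forecast of 11.0 kcal/mol for the barrier in electronic energy above the separated molecules at ωB97M-V/def2-TZVP//B3LYP-D3(BJ)/def2-SVP in the gas phase came out 1.0 kcal/mol too low, which counts as a hit.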